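A: The forecaster saw the structures, the bonds that change, the level and the medium; it saw no number of the calculation. The reaction as drawn is `c1oc(cc1)C[N:4]([C@H](C(=O)Cc1ccc(Cl)cc1)CC(=O)O)CCC[CH2:9][Br:6]>>C([C@@H](C(=O)Cc1ccc(Cl)cc1)[N+:4]1(CCC[CH2:9]1)Cc1ccco1)C(=O)O.[Br-:6]`.

B: What can be read off those structures?

A: What happens here is a displacement of bromide by an amine of the same chain, which closes a ring. In the reactant a chain of four carbons joins N4 to Br6, and C9 is the carbon bonded to Br6. The new bond N4-C9 forms and C9-Br6 breaks. The product holds a five-membered ring with a formal positive charge on its nitrogen, beside a separate bromide.

B: What did the forecaster make of the barrier?

A: It reasoned that a neutral reactant would give a cation and an anion. It expected this to be costly in the gas phase, where nothing would shelter the developing charge. The tether should help the closure. The branched carbon and the furan-bearing group on N4 should raise the barrier slightly. The forecaster assumed that the carboxylic acid group would reach the departing bromine in a weak contact, and that the carbonyl groups would ease the growing dipole. It concluded that this internal help would bring the barrier below that of an unassisted closure.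

B: And the two changing bonds at the transition state?

A: The forecaster pictured a late transition state. It expected a strongly stretched C9-Br6 and an N4-C9 bond fairly advanced.

B: Where do the numbers come from?

A: The source of both energies and geometries is OrbMol v2 (a neural network potential). The scale is gas-phase electronic energy, from the reactant-side minimum.

B: How high is the climb?

A: The step needs a 32.7 kcal/mol barrier. The blind guess of 25.0 kcal/mol for the barrier came out 7.7 kcal/mol too low. Next comes a 2.4 kcal/mol reaction energy between the path's two minima, the products staying together as an ion pair. One starting conformer lies behind the barrier.

B: How far have the two bonds changed at the saddle point?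

A: The bond orders are of Wiberg's kind, computed with GFN2-xTB. The calculation assigns a bond order of 0.35 for N4-C9 at the transition state and a bond order of 0.52 for C9-Br6.

B: What are the lengths of the new bond, N4-C9?

A: The optimised structures show N4-C9 measuring 1.52 Å at the product end and N4-C9 measuring 2.02 Å in the transition state. The guess of 2.05 Å for N4-C9 lay 0.03 Å too long.

B: Then C9-Br6?

A: Computed geometries give a C9-Br6 length of 1.95 Å at the path's start and C9-Br6 measuring 2.57 Å at the transition state. The forecast of 2.55 Å for C9-Br6 was 0.02 Å too short. The potential imitates ωB97M-V with def2-TZVPD. The reaction energy is uphill only because nothing solvates the ions in the gas phase: in a polar solvent such a ring closure runs downhill, to the ammonium salt.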